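How high is the barrier when a piperidine ring bearing a methyl group and an acyl nitrogen leaves its resting shape? One amide serves as the case for that question: `Clc1ccc(Nc2ccc([C:1]([N:4]3[CH2:6][CH2:9][CH2:5][CH2:2][C@@H:8]3[CH3:3])=[O:7])cn2)cc1`. Read from its far end, the drawing presents a chlorophenyl ring joined through an amine nitrogen to a pyridine ring, and that pyridine carries the carbonyl carbon C1 with its oxygen O7. Geometries and energies come from OrbMol v2 (a neural network potential). C1 is bonded to N4, the nitrogen of the saturated ring, and N4 has three carbon neighbours, C1, C6 and C8, with no hydrogen of its own. No bond forms or breaks in this motion, and both ends of the step have one and the same drawing. The aromatic rings stand outside the event, attached to the saturated ring only through C1. Attention turns to that saturated ring. The step is a piperidine ring leaving its chair. The moving part runs C8-C2-C5-C9-C6-N4, which takes in every atom of the ring, and the bond from N4 back to C8 completes the circuit. C8 is the one substituted ring carbon: it holds the methyl carbon C3 and a single hydrogen, its configuration is fixed in the drawing, and it sits directly beside N4. C2, C5, C9 and C6 are plain methylene carbons. The carbonyl group on N4 and the methyl group on C8 are neighbours across the N4-C8 bond.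

The drawing leaves several matters open. Where does C3 point in the starting shape? What form does the ring take at the far end of the step? How far does the ring pucker on the way? Does N4 keep its geometry, and how far does the amide tilt about N4-C1 at the top of the climb?

In the chair, C3 on C8 is axial. The path starts from this chair, which need not be the lower one. The two minima are a chair and a boat-like form. The ring's puckering amplitude goes from 0.55 Å in the chair to 0.60 Å in the transition state and to 0.75 Å in the boat-like form. In the chair the sum of the three bond angles at N4 is about 355°, at the transition state 356°, in the boat-like form about 355°. The tilt about N4-C1, counted from flat, is about 5° at the saddle point. The potential stands in for ωB97M-V/def2-TZVPD. The energies follow along that same path. Barriers count from the first minimum, in gas-phase electronic energy, save where noted. The step takes a climb of 8.8 kcal/mol in electronic energy to the saddle point, with 8.9 kcal/mol as the free energy of activation at 298 K (low modes after Grimme). The path was followed from a single initial conformer. The profile also holds a barrier of 4.9 kcal/mol in electronic energy for the way back. The second minimum sits 3.9 kcal/mol above the first in electronic energy, and the free energy of the step at 298 K comes to 4.1 kcal/mol. Other ways out of this chair, and the other chair, were not computed.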